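The forecaster thought at once of a four-centre loss of dihydrogen. Let us read the drawing ourselves. The reactant is `N/C=C\N`. The labelled reaction is `N/C=[CH:4]\[NH2:1]>>[H][H].NC=[C:4]=[NH:1]`. C4 carries H4, N1 carries H1, and N1 is bonded to C4. Two bonds must go: C4-H4 breaks and N1-H1 breaks. One new bond appears: H1-H4 forms. On the product side stand two molecules, `[H][H]` and `N=C=CN`. The four reacting atoms make a ring of four at the saddle point.

What did the forecaster make of that ring? The forecaster reasoned that such a small ring would be costly to reach. It reasoned that the bond between the two hydrogens would form only once both old bonds were much stretched. The forecaster argued that the orbital arrangement would be unfavourable as well. It thought that the lone pair on N1 might ease the stretching of its own hydrogen, and that the other amino group might help the product somewhat. Neither effect was expected to take away the basic cost, so the barrier was expected to be high but somewhat relieved by the nitrogen.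

And the look of the transition state? The forecaster judged that the step would cost energy overall, so the transition state should look like the products. The forecaster concluded that it would be late. On the two breaking bonds, the forecaster reasoned that the bond from carbon to hydrogen would be the stronger one and should be stretched further in proportion. The bond from nitrogen to hydrogen was expected to be stretched to a smaller degree.

Now you can set the saddle point beside the drawing. How long are the three bonds of the ring there? The calculation gives lengths of 1.32 Å for H1-H4 and 2.01 Å for C4-H4 and 1.14 Å for N1-H1 at the transition state. To say how far each bond has changed you need a convention: charges are IAO charges and bond orders are Wiberg bond orders in the IAO basis, at B3LYP-D3(BJ)/def2-SVP on the data set's geometries. On how far each has changed: C4-H4 has made 77% of its change in bond order at the transition state, and N1-H1 has made 36% of its change in bond order. For the new bond, H1-H4 has made 25% of its change in bond order. The calculation also finds that the bond order of C4-H4 at the transition state, 0.21, is smaller than that of N1-H1, 0.59. What of the bond between N1 and C4? The calculation gives it a bond order of 1.76 for N1-C4 at the transition state. Where does the charge sit? The calculation puts a charge of -0.41 e on H4 and a charge of 0.24 e on H1. Over the ring as a whole, on average the three forming and breaking bonds stand at 46% of their change in bond order.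

Next come the energies, and a word on how they are counted: energies are given in electronic energy at B3LYP-D3/TZVP in the gas phase, unless something else is named, and a barrier is counted from the reactant as the data set optimised it on its own. The RGD1 data set gives the energies, at B3LYP-D3/TZVP; ours, on the set's geometries, are the bond orders and charges, at B3LYP-D3(BJ)/def2-SVP; the set assigned the saddle point to this reaction with a trained classifier, and it reports no path followed from it at a DFT level. How high is the climb? The calculation gives a barrier of 110.9 kcal/mol in electronic energy at B3LYP-D3/TZVP in the gas phase (above the reactant as the data set optimised it on its own). Between the two sides it gives a reaction energy of 43.4 kcal/mol in electronic energy at B3LYP-D3/TZVP in the gas phase (between the molecules of the two sides, each as the data set optimised it on its own). For the way back it gives a 67.5 kcal/mol reverse barrier in electronic energy at B3LYP-D3/TZVP in the gas phase (above the separate products, each as the data set optimised it on its own).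

Now go through the items one at a time. On the barrier: the blind forecast of 85.0 kcal/mol for the barrier in electronic energy at B3LYP-D3/TZVP in the gas phase (above the reactant as the data set optimised it on its own) came out 25.9 kcal/mol too low. On the bond from carbon to hydrogen: the blind forecast of 1.55 Å for C4-H4 at the transition state came out 0.46 Å too short. On the bond from nitrogen to hydrogen: the forecast of 1.35 Å for N1-H1 came out 0.21 Å too long. On the position of the saddle point: the blind forecast that the transition state would be late does not hold: the transition state is central.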